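`c1cc([C@H:6]2[CH:5]=[CH:2][CH2:7][N:9]=[N:1]2)co1>>c1cc(/[CH:6]=[CH:5]/[CH:2]=[CH2:7])co1.[N:1]#[N:9]`

`N#CC[C@@H:6]1[CH:5]=[CH:2][CH2:7][N:9]=[N:1]1>>N#CC/[CH:6]=[CH:5]/[CH:2]=[CH2:7].[N:9]#[N:1]`

As drawn, from left to right, either reaction is a retro-Diels-Alder loss of dinitrogen from a 3,6-dihydropyridazine to a diene.

Both reactions start from the same kind of six-membered ring, four carbons and two nitrogens, running C6, C5, C2, C7, N9, N1 and back to C6. The ring holds two double bonds, one between C5 and C2 and one between N9 and N1, and C7 is a methylene carbon. In both reactions C6-N1 and C7-N9 break, which opens the ring and divides it into two molecules. C6-C5 rises to a double bond, C2-C7 rises to a double bond, C5-C2 drops to a single bond, and N9-N1 rises to a triple bond. No new bond joins atoms that were unbound in the ring. The one group that is changed stands directly on C6, a reacting atom that loses its bond to N1. The 3-furyl member carries there a furan ring, attached through a ring carbon that is not bonded to the ring oxygen. The cyanomethyl member carries a methylene carbon bearing a cyano group. The products of each are dinitrogen, from N1 and N9, and an open-chain diene running from C6 to C7, drawn trans about C6-C5, with the changed group on its C6 end.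

Gaps of 1.0 kcal/mol or less are left uncalled; both members' barriers are counted from the reactant at its lowest located minimum; the geometries come from B3LYP-D3(BJ)/def2-SVP for both kinds of energy, the harmonic frequencies from the same level; the barriers are given at B3LYP-D3(BJ)/def2-SVP, in the gas phase, all of them; to get the zero-point-corrected energy, the harmonic vibrations' zero-point energy is added to the electronic energy.

In electronic energy the calculation gives 5.8 kcal/mol for the 3-furyl member and 9.4 kcal/mol for the cyanomethyl member; the 3-furyl member's is the lower by 3.6 kcal/mol.

In the zero-point-corrected energy one finds a barrier of 4.1 kcal/mol for the 3-furyl member and of 7.8 kcal/mol for the cyanomethyl member; the gap is 3.7 kcal/mol, and the lower barrier is the 3-furyl member's.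

Going from electronic energy to the zero-point-corrected energy, the barrier of the 3-furyl member moves by -1.7 kcal/mol, that of the cyanomethyl member by -1.6 kcal/mol; the cyanomethyl member's barrier less the 3-furyl member's makes a gap of +3.6 kcal/mol before the change and of +3.7 kcal/mol after, a move of 0.1 kcal/mol.

Across 315 counted pairs of 253 reactions in this class, the sizes of the moves have these medians: 1.8 kcal/mol for a barrier, 0.1 kcal/mol for a gap; for eight of ten gaps the move is 0.3 kcal/mol or less; where the gap is called in electronic energy, in 144 pairs, the order holds in the zero-point-corrected energy in 131, turns in none and is too close to call in 13; this pair is among those counted.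

Where a further pair of the class comes in, the estimate of the gap in the zero-point-corrected energy is the gap in electronic energy, to within 0.3 kcal/mol in eight cases of ten; the barriers themselves move at least twice as far: 1.8 kcal/mol in the median against 0.1 kcal/mol; these numbers are on the change of the kind of energy alone, not on how true the harmonic treatment is.

This pair's gap moves by 0.1 kcal/mol, within the allowance of 0.3 kcal/mol; and the order stands: the lower barrier is the 3-furyl member's in electronic energy and in the zero-point-corrected energy.

How often such an estimate holds was counted on some computed cases of the class; for further cases it may hold less often.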